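How high is the barrier of the step below, and how does that number shift with the kind of energy, the level of theory and the medium?

In `C=C/C=C/[c:1]1o[cH:5][cH:8][cH:6]1.O=C[C:4](Cl)=[CH2:3]>>C=C/C=C/[C@@:1]12O[C@@H:5]([CH:8]=[CH:6]1)[C@@:4](Cl)(C=O)[CH2:3]2`, C1 of the furan ring bears the butadienyl chain, C5 bears a hydrogen, C4 bears the chlorine and the formyl group, and C3 is a methylene end. Two bonds form, C1-C3 and C5-C4. C3-C4 drops to a single bond. C1-C6 and C8-C5 each drop to a single bond, and C6-C8 rises to a double bond. The reacting atoms form a ring of six atoms in an endo transition state, with the formyl group s-cis to the C3-C4 double bond. The step drawn here, read from left to right, is a Diels-Alder reaction.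

The forecaster reasoned that the formyl group and the chlorine on C4 would withdraw electron density and make the alkene a good partner for the furan ring. The forecaster expected the chain on C1 to help this match. The forecaster judged that the two groups on C4 would burden the forming bond to that carbon. The forecaster reasoned that the chain on C1 would have to twist out of conjugation. The forecaster thought that losing the stabilisation of the intact furan ring would be the main cost. The forecaster concluded that the barrier should reflect this balance and that the reaction should end below the separated molecules.

The convention comes first: here the level is ωB97M-V/def2-TZVP//B3LYP-D3(BJ)/def2-SVP in the gas phase, energies are told in electronic energy and a barrier is measured from the separated molecules, save where something else is named. The calculation gives a barrier that comes to 18.7 kcal/mol in electronic energy above the separated molecules at ωB97M-V/def2-TZVP//B3LYP-D3(BJ)/def2-SVP in the gas phase. The blind forecast of 21.0 kcal/mol for the barrier in electronic energy above the separated molecules at ωB97M-V/def2-TZVP//B3LYP-D3(BJ)/def2-SVP in the gas phase was 2.3 kcal/mol too high.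

Now the kind of energy. With zero-point energy included, the step has a barrier that comes to 19.8 kcal/mol in electronic energy with zero-point energy above the separated molecules at ωB97M-V/def2-TZVP//B3LYP-D3(BJ)/def2-SVP in the gas phase. Enthalpy brings a barrier that comes to 19.3 kcal/mol in enthalpy above the separated molecules at ωB97M-V/def2-TZVP//B3LYP-D3(BJ)/def2-SVP in the gas phase. Harmonic free energy brings a barrier that comes to 33.1 kcal/mol in free energy (harmonic, 1 atm) above the separated molecules at ωB97M-V/def2-TZVP//B3LYP-D3(BJ)/def2-SVP in the gas phase. The treatment of low modes after Grimme brings a barrier that comes to 33.8 kcal/mol in free energy (low modes after Grimme, 1 atm) above the separated molecules at ωB97M-V/def2-TZVP//B3LYP-D3(BJ)/def2-SVP in the gas phase.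

A standard state names the reference concentration at which every species in a free energy is taken, and for a dissolved species that reference is a molar concentration and not the pressure of a gas. On that footing the harmonic treatment yields a barrier that comes to 31.2 kcal/mol in free energy (harmonic, 1 M) above the separated molecules at ωB97M-V/def2-TZVP//B3LYP-D3(BJ)/def2-SVP in the gas phase. The Grimme treatment yields a barrier that comes to 31.9 kcal/mol in free energy (low modes after Grimme, 1 M) above the separated molecules at ωB97M-V/def2-TZVP//B3LYP-D3(BJ)/def2-SVP in the gas phase.

Next comes the level of theory. With the saddle point and the minima on both sides kept as optimised at B3LYP-D3(BJ)/def2-SVP, the barrier in electronic energy above the separated molecules in the gas phase comes to 17.2 kcal/mol at B3LYP-D3(BJ)/def2-SVP, 26.1 kcal/mol at B3LYP/6-31G(d), 18.9 kcal/mol at ωB97X-D/6-311+G(d,p) and 18.7 kcal/mol at ωB97M-V/def2-TZVP. Against the geometry's own level, going from B3LYP-D3(BJ)/def2-SVP to B3LYP/6-31G(d)//B3LYP-D3(BJ)/def2-SVP, in electronic energy in the gas phase, raises the barrier, counted from the separated molecules, by 8.9 kcal/mol. Likewise, going from B3LYP-D3(BJ)/def2-SVP to ωB97X-D/6-311+G(d,p)//B3LYP-D3(BJ)/def2-SVP, in electronic energy in the gas phase, raises the barrier, counted from the separated molecules, by 1.7 kcal/mol.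

Continuum media come last: the barrier, counted from the separated molecules, moves by 0.9 kcal/mol on the way from the gas phase into a conductor-like polarizable continuum model of acetonitrile, at B3LYP-D3(BJ)/def2-SVP, in electronic energy: the two values count as about the same. With the other model of the same solvent, the barrier, counted from the separated molecules, falls by 1.1 kcal/mol on the way from the gas phase into the SMD (solvation model based on density) continuum model of acetonitrile, at B3LYP-D3(BJ)/def2-SVP, in electronic energy. A second solvent comes next: the barrier, counted from the separated molecules, moves by 0.5 kcal/mol on the way from the gas phase into a conductor-like polarizable continuum model of toluene, at B3LYP-D3(BJ)/def2-SVP, in electronic energy: the two values count as about the same. Its other model completes the set: the barrier, counted from the separated molecules, moves by 0.3 kcal/mol on the way from the gas phase into the SMD (solvation model based on density) continuum model of toluene, at B3LYP-D3(BJ)/def2-SVP, in electronic energy: the two values count as about the same.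

The step ends at the bridged product. The path has a -3.4 kcal/mol reaction energy in electronic energy between the minima at the two ends of the path at ωB97M-V/def2-TZVP//B3LYP-D3(BJ)/def2-SVP in the gas phase. It also has a 6.1 kcal/mol reaction energy in electronic energy between the minima at the two ends of the path at B3LYP-D3(BJ)/def2-SVP in the gas phase. The two sides have a -9.2 kcal/mol reaction energy in electronic energy between the separate, relaxed molecules of the two sides at ωB97M-V/def2-TZVP//B3LYP-D3(BJ)/def2-SVP in the gas phase. The blind forecast of -14.0 kcal/mol for the reaction energy in electronic energy between the separate, relaxed molecules of the two sides at ωB97M-V/def2-TZVP//B3LYP-D3(BJ)/def2-SVP in the gas phase was 4.8 kcal/mol too low.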